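`[H]/N=C/[C:1](=C)/[CH:5]=[N:7]/O`

We have one bond to make and one to break on the board: C1-N7 forms and C1-C5 breaks, in `[H]/N=C/[C:1](=C)/[CH:5]=[N:7]/O>>[H]/N=C/[C:1](=C)/[N+:7](O)=[C-:5]/[H]`. Let us read the left side slowly. C1 carries no hydrogen. It has a double bond to a methylene end, a single bond to a carbon that holds a double bond to a nitrogen bearing hydrogen, and a single bond to C5. C5 in turn carries one hydrogen and a double bond to N7, and N7 carries a hydroxyl group.

Now the right side. The methylene end and the carbon with its nitrogen are still on C1, and both are drawn unchanged. What has moved is the third attachment: C1 now sits on N7. N7 has three neighbours there, namely C1, the hydroxyl oxygen and C5, and it bears a formal plus charge. C5 keeps its one hydrogen and its double bond to N7, and it bears a formal minus charge. The two charges cancel, so the molecule stays neutral overall. C1 has traded C5 for N7, while C5 and N7 remain joined by a double bond on both sides.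

Let us fix our terms and then walk along the path. The level is B3LYP-D3(BJ)/def2-SVP in the gas phase and the energies are given in electronic energy, unless something else is named; a barrier is counted from the minimum at the reactant end of the path. Charges are IAO charges and bond orders are Wiberg bond orders in the IAO basis. The path runs in one stage.

We watch C1 and its two partners, N7 and C5: at 4% of the stretch of the path in which the bonds change the electronic energy at B3LYP-D3(BJ)/def2-SVP in the gas phase is 46.3 kcal/mol above the minimum at the reactant end of the path, with C1-N7 at 2.11 Å (bond order 0.05), C1-C5 at 1.50 Å (0.99).

Where does the transition state lie? The transition state comes at 67% of the stretch of the path in which the bonds change. Judged by how far the bond changes have come, the transition state is late.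

How do C1-N7 and C1-C5 stand at that point? At 67% of the stretch of the path in which the bonds change the electronic energy at B3LYP-D3(BJ)/def2-SVP in the gas phase is 92.0 kcal/mol above the minimum at the reactant end of the path, with C1-N7 at 1.60 Å (bond order 0.68), C1-C5 at 1.80 Å (0.50).

How high is that transition state? In the calculation the climb comes out as a barrier of 92.0 kcal/mol in electronic energy above the minimum at the reactant end of the path at B3LYP-D3(BJ)/def2-SVP in the gas phase. Beside it stands a barrier of 90.7 kcal/mol in electronic energy above the minimum at the reactant end of the path at ωB97M-V/def2-TZVP//B3LYP-D3(BJ)/def2-SVP in the gas phase.

Then we look at C1 beyond the transition state: at 98% of the stretch of the path in which the bonds change the electronic energy at B3LYP-D3(BJ)/def2-SVP in the gas phase is 73.4 kcal/mol above the minimum at the reactant end of the path, with C1-N7 at 1.47 Å (bond order 0.93), C1-C5 at 2.11 Å (0.09).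

The point at 98% of that stretch is not the path's end: its energy stands 20.2 kcal/mol above the minimum at the product end of the path. Next comes a reaction energy in electronic energy between the minima at the two ends of the path at B3LYP-D3(BJ)/def2-SVP in the gas phase that comes to 53.2 kcal/mol.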